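Take the labels in `C[N:5]=[N+:8]=[N-:9].CN(C)C(=O)[C:3]1=[CH:1]CCC1>>CN(C)C(=O)[C@@:3]12CCC[C@@H:1]1[N:5](C)[N:8]=[N:9]2`: two bonds have to be made, N5-C1 and N9-C3. Nothing comes apart completely in the drawing, but C1-C3 drops to a single bond and N5-N8 drops to a single bond. Which atoms are these? N5 is the nitrogen that carries the methyl group, and N9 is the terminal nitrogen at the other end of the chain. C1 is the ring carbon with one hydrogen, and C3 is the ring carbon that bears the dimethylamide group. You can see that C1 and C3 end up shared by two rings: the old ring of five carbons and a new ring of C1, N5, N8, N9 and C3.

The step drawn here, read from left to right, is a 1,3-dipolar cycloaddition of an azide to an alkene.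

Where do the structures come from? The saddle point and the minima on both sides were optimised at B3LYP-D3(BJ)/def2-SVP. At that saddle point the reacting atoms form a ring of five atoms, and the carbonyl group on C3 is s-cis, with its oxygen on the same side of its bond to C3 as the double bond C1-C3. Each other level you meet today is a single point on those geometries. Two questions are open. How high is the barrier at each level, and how far does the number differ from level to level?

One convention comes ahead of any number: energies are given in electronic energy at B3LYP-D3(BJ)/def2-SVP in the gas phase and a barrier is counted from the separated molecules, unless something else is named. The climb to the saddle point comes out as an 11.0 kcal/mol barrier at B3LYP-D3(BJ)/def2-SVP in the gas phase, in electronic energy, above the separated molecules. What does a second level give on those geometries? The calculation has a 19.7 kcal/mol barrier at B3LYP/def2-SVP//B3LYP-D3(BJ)/def2-SVP in the gas phase, in electronic energy, above the separated molecules. And the third level? On the same geometries it comes to a 19.6 kcal/mol barrier at ωB97X-D/def2-TZVP//B3LYP-D3(BJ)/def2-SVP in the gas phase, in electronic energy, above the separated molecules.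

Now look at the other end of the path, the bicyclic product. What is the reaction energy? Taking the levels in the same order, you start from a -34.1 kcal/mol reaction energy at B3LYP-D3(BJ)/def2-SVP in the gas phase, in electronic energy, between the separate, relaxed molecules of the two sides. The second level gives a -25.5 kcal/mol reaction energy at B3LYP/def2-SVP//B3LYP-D3(BJ)/def2-SVP in the gas phase, in electronic energy, between the separate, relaxed molecules of the two sides, and the third gives a -32.7 kcal/mol reaction energy at ωB97X-D/def2-TZVP//B3LYP-D3(BJ)/def2-SVP in the gas phase, in electronic energy, between the separate, relaxed molecules of the two sides.

Back to the barrier: how far apart are the numbers? Measure each one against the level of the geometry. Start with the second level: from B3LYP-D3(BJ)/def2-SVP to B3LYP/def2-SVP//B3LYP-D3(BJ)/def2-SVP the barrier, counted from the separated molecules, rises by 8.7 kcal/mol; both barriers are in electronic energy in the gas phase. Then the third: from B3LYP-D3(BJ)/def2-SVP to ωB97X-D/def2-TZVP//B3LYP-D3(BJ)/def2-SVP the barrier, counted from the separated molecules, rises by 8.6 kcal/mol; both barriers are in electronic energy in the gas phase.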